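The forecaster could see the structures, the bonds that change, the level, the medium and what was asked. It could see no number of the calculation. The reaction in front of it was `COC(=O)C[N+:8](=[CH2:1])[O-:3].CCC[CH:2]=[CH2:7]>>CCC[C@H:2]1[CH2:1][N:8](CC(=O)OC)[O:3][CH2:7]1`.

As drawn, from left to right, this step is a 1,3-dipolar cycloaddition of a nitrone to an alkene.

Partner A is `[CH2:1]=[N+:8]([O-:3])CC(=O)OC`, which bears C1, O3 and N8, and partner B is `[CH2:7]=[CH:2]CCC`, which bears C2 and C7. Two bonds form, C1-C2 and O3-C7, and a five-membered ring closes through C1, C2, C7, O3 and N8. C2 bears the propyl chain, C7 is the bare end of the double bond, and N8 bears the arm with the ester group.

How high should the barrier be? The forecaster reasoned that the alkene carried no activating group, so the barrier should be dominated by the cost of bending both partners and pairing their pi systems. The forecaster judged that the barrier should be a typical one for an unactivated alkene with a simple nitrone. It reasoned that counting from the weakly bound complex should raise it somewhat.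

How long should the forming bonds be at the transition state? The forecaster expected the two bonds to differ. It reasoned that the frontier orbitals of the alkene should be largest at C7. O3-C7 should therefore be the shorter of the two, and C1-C2 should stay the longer.

Where on the path should the transition state lie? Both forming bonds should still be well above their final lengths. The forecaster judged that the ring shape would be largely set. It concluded that the transition state would be central.

Now to the calculation, and to the orbitals of the two partners. Partner A has the HOMO of partner A at -6.1 eV at B3LYP-D3(BJ)/def2-SVP and the LUMO of partner A at -0.7 eV at B3LYP-D3(BJ)/def2-SVP. Partner B has the HOMO of partner B at -7.0 eV at B3LYP-D3(BJ)/def2-SVP and the LUMO of partner B at 0.4 eV at B3LYP-D3(BJ)/def2-SVP. Across the two partners, the gap from the HOMO of partner A to the LUMO of partner B at B3LYP-D3(BJ)/def2-SVP, 6.5 eV, and the gap from the HOMO of partner B to the LUMO of partner A at B3LYP-D3(BJ)/def2-SVP, 6.3 eV, are about the same.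

What does the step cost? Unless something else is named, barriers are counted from the complex of the two partners and given in electronic energy with zero-point energy, in the gas phase, at ωB97M-V/def2-TZVP//B3LYP-D3(BJ)/def2-SVP. The step as a whole has a -28.6 kcal/mol reaction energy between the minima at the two ends of the path, in electronic energy with zero-point energy at ωB97M-V/def2-TZVP//B3LYP-D3(BJ)/def2-SVP in the gas phase. Bending the partners into the shape of the transition state comes first in the account: the electronic distortion energy of partner B at B3LYP-D3(BJ)/def2-SVP in the gas phase, 7.8 kcal/mol, is smaller than that of partner A, 14.4 kcal/mol. The interaction enters next: the 14.4 kcal/mol of electronic energy to distort partner A, the 7.8 kcal/mol of electronic energy to distort partner B and the electronic interaction energy of -14.5 kcal/mol between them add up to the barrier of 7.7 kcal/mol in electronic energy above the separated molecules at B3LYP-D3(BJ)/def2-SVP in the gas phase. For the climb itself, the calculation arrives at a barrier that comes to 17.1 kcal/mol above the complex of the two partners, in electronic energy with zero-point energy at ωB97M-V/def2-TZVP//B3LYP-D3(BJ)/def2-SVP in the gas phase. The blind forecast of 18.0 kcal/mol for the barrier in electronic energy with zero-point energy above the complex of the two partners at ωB97M-V/def2-TZVP//B3LYP-D3(BJ)/def2-SVP in the gas phase came out 0.9 kcal/mol too high, which counts as a hit.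

What do the two forming bonds look like at the saddle point? The optimised structure has a C1-C2 distance of 2.17 Å at the transition state. The forecast of 2.28 Å for C1-C2 came out 0.11 Å too long, which counts as a hit. For the carbon-oxygen contact, the same structure has an O3-C7 distance of 2.17 Å. The forecast of 2.08 Å for O3-C7 came out 0.09 Å too short, which counts as a hit. The finished ring has a C1-C2 distance of 1.54 Å at the product end of the path and an O3-C7 distance of 1.44 Å.

How far has the system travelled at that point? The bond orders are of Wiberg's kind, in the IAO basis and the charges are IAO charges, at B3LYP-D3(BJ)/def2-SVP. Along the path the bonds change in one stage. The forming bonds show a C1-C2 bond order of 0.38 at the transition state and an O3-C7 bond order of 0.33. Three bonds that the partners bring along appear in the same structure, with a C1-N8 bond order of 1.37, a C2-C7 bond order of 1.55 and an N8-O3 bond order of 1.22. Between the partners, the structure has a net charge of -0.01 e on partner A at the transition state and a net charge of 0.01 e on partner B at the transition state. C1-C2 stands at 39% of its change in bond order at the transition state, and O3-C7 stands at 35% of its change in bond order. On average the two forming bonds stand at 37% of their change in bond order. The blind forecast that the transition state would be central does not hold: the transition state is early.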